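The drawn equation is `C[C@H](NC(=O)[C@H](CC(O)=O)NC(=O)c1ccc(-[c:5]2[n:6][n:11][c:8](C)[n:10][n:7]2)cc1)C(=O)OCC.[CH:3](=[CH2:4])OC>>C(c1ccc([C@@:5]23[CH2:4][C@@H:3]([C@@:8](C)([N:11]=[N:6]2)[N:10]=[N:7]3)OC)cc1)(N[C@H](C(N[C@@H](C)C(OCC)=O)=O)CC(O)=O)=O`. The substrate carries a six-membered ring of four nitrogen atoms and two carbon atoms, with an aryl group on one ring carbon and a methyl group on the other. The aryl ring bears, para to that link, an amide chain with a carboxylic acid side arm and an ethyl ester. In the labels, the ring runs C5, N6, N11, C8, N10, N7, with the aryl group on C5 and the methyl group on C8. In the methyl vinyl ether, C3 bears the methoxy group and C4 is a methylene end. Two bonds form, C5-C4 and C8-C3. In the product, C5 and C8 are joined by three two-atom bridges: C4-C3 as a single bond, N6-N11 and N10-N7 as double bonds.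

In kind, the step is a cycloaddition of an alkene to a tetrazine, as far as the bicycle that still holds nitrogen.

The forecaster was given the structures, the bonds that change, the method and what was asked, and no number. The forecaster reasoned that the methoxy group would donate electron density into the alkene and make C4 the nucleophilic end. It expected C4 to lead the attack on C5, because the aryl group should help delocalise the developing charge, but that reason is probably mistaken, as the attack makes C5 tetrahedral and takes the aryl group out of conjugation with the charge. The forecaster reasoned that C3 could stabilise partial positive charge through its methoxy group, so it judged that C8-C3 would be the less advanced of the two bonds. The forecaster pictured a clearly asynchronous transition state with some zwitterionic character. For the energy, the forecaster reasoned that the free energy cost at room temperature would be mainly entropic and would stand outside the electronic barrier. It thought that a strong orbital match between the partners would offset the cost to the ring. It reasoned that dispersion attraction between the ether and the substrate should lower the electronic energy of the transition state. The forecaster judged that the methyl group should slightly deactivate the ring and that the aryl group should slightly activate it.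

Behind the energies and geometries stands OrbMol v2, which is a neural network potential. The potential aims to copy ωB97M-V with def2-TZVPD. Energies and geometries both carry a correction from a small network taught on like steps at the potential's target DFT level. Gas-phase electronic energy is meant, counted from the isolated molecules.

The climb to the transition state comes out as a barrier of 16.1 kcal/mol. The blind guess of 9.0 kcal/mol for the barrier lay 7.1 kcal/mol too low. The overall balance of the step is an energy change of -16.4 kcal/mol between the isolated, relaxed molecules of the two sides. The barrier is that of one starting conformer.

The next question concerns the bonds themselves. GFN2-xTB supplied the Wiberg bond orders and the charges. Within the ring, the transition state has C5-N6 with a bond order of 1.17 in the transition structure and C5-N7 with a bond order of 1.19. Around the methyl-bearing carbon come N11-C8 with a bond order of 1.24 and C8-N10 with a bond order of 1.24. The two nitrogen-nitrogen links show N6-N11 with a bond order of 1.56 and N10-N7 with a bond order of 1.54. The former alkene unit has C4-C3 with a bond order of 1.43. The two forming bonds appear as C5-C4 with a bond order of 0.40 and C8-C3 with a bond order of 0.26.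

Lengths give the same two bonds in ångström terms. The product has C5-C4 at 1.55 Å at the product end and C8-C3 at 1.56 Å at the path's end. The optimised transition state has a C5-C4 distance of 2.00 Å. The guess of 2.10 Å for C5-C4 turned out 0.10 Å too long. The other forming bond stands as C8-C3 at 2.19 Å at the saddle. The forecast of 2.45 Å for C8-C3 proved 0.26 Å too long.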